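In `C=N[C:3](=[O:8])/C=[C:6](/C)[CH2:2][OH:4]` the carbonyl carbon C3 bears the double-bonded oxygen O8, a nitrogen that is double-bonded in turn to a methylene end, and an alkene carbon with one hydrogen; the other alkene carbon, C6, bears a methyl group and the methylene carbon C2, whose hydroxyl group consists of O4 and H4. The reaction as drawn is `C=N[C:3](/C=[C:6](/C)[CH2:2][OH:4])=[O:8]>>[O:4]=[CH2:2].C=N[C:3]1([OH:8])C=[C:6]1C`. The class of this step gathers steps that start from one molecule, drawn from two public data sets and recomputed at one level, in each of which, as here, a carbon-carbon bond forms, a hydrogen-oxygen bond forms, a carbon-carbon bond breaks, a hydrogen-oxygen bond breaks, a carbon-oxygen single bond becomes a double bond and a carbon-oxygen double bond becomes a single bond. For the class it counts which bonds change and which of them share an atom, nothing else in the molecule; no member has more than 10 non-hydrogen atoms. C3 and C6 stand one alkene carbon apart in the reactant, and C3-C6 forms between them. C2-C6 breaks, which separates C2 and O4 from the rest of the molecule as one fragment. O4-H4 breaks and O8-H4 forms in the same step. C2-O4 rises to a double bond, and C3-O8 drops to a single bond. At the saddle point the reacting atoms C3, O8, H4, O4, C2 and C6 form a ring of six atoms. One product is formaldehyde, `C=O`. The other is `C=N[C:3]1([OH:8])C=[C:6]1C`, in which a three-membered carbon ring is new: C3 now bears the hydroxyl oxygen O8 and the nitrogen with its methylene end, and C6 bears the methyl group. Both barriers count from the minimum at the reactant end of the path, at B3LYP-D3(BJ)/def2-SVP, with geometries and harmonic frequencies of that level, as an ideal gas at 298.15 K and 1 atm; in this class one molecule passes through the saddle point. From electronic to Gibbs free energy a barrier adds three changes: zero-point energy, thermal enthalpy, and entropy times minus the temperature. -3.4 kcal/mol: that is the correction of this step, whose barrier is 82.4 kcal/mol in electronic energy and 79.0 kcal/mol in free energy. 162 of this class's steps give a median correction of -2.6 kcal/mol; their middle four fifths span -4.0 kcal/mol to -1.5 kcal/mol; the step told here lies inside that range. The rule to carry over: electronic barrier less 2.6 kcal/mol gives the barrier in free energy, within 1.4 kcal/mol for at least four in five counted steps. Applied here the rule yields 79.8 kcal/mol, the calculation 79.0 kcal/mol; that leaves 0.8 kcal/mol, which is inside the margin.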